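Let us start with what is drawn on the board. The diene `[CH2:1]=[CH:6]/[CH:9]=[CH:3]/C` carries a methyl group on C3, while its other terminus, C1, is a plain methylene end. The partner `O=C1C=CC(=O)[C:8](Cl)=[CH:2]1` is a six-membered ring with two carbonyl groups, and the double bond we are using is C8-C2. C8 bears the chlorine, C2 bears a hydrogen, and each of the two sits next to a carbonyl carbon. The labelled reaction is `C/[CH:3]=[CH:9]/[CH:6]=[CH2:1].O=C1C=CC(=O)[CH:2]=[C:8]1Cl>>C[C@@H:3]1[CH:9]=[CH:6][CH2:1][C@@:8]2(Cl)C(=O)C=CC(=O)[C@@H:2]12`.

Two bonds form, C1-C8 and C3-C2. Inside the diene, C1-C6 drops to a single bond, C9-C3 drops to a single bond, and C6-C9 rises to a double bond. C8-C2 drops to a single bond as well. At the saddle point the reacting atoms form a ring of six atoms, and the arrangement we have here is exo.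

Now, how high is the barrier? And which number do we mean when we say that? We need a convention: what follows is electronic energy at ωB97M-V/def2-TZVP on geometries from B3LYP-D3(BJ)/def2-SVP in the gas phase wherever nothing else is named, with each barrier counted from the separated molecules. For the saddle point we then write down a barrier of 15.9 kcal/mol in electronic energy above the separated molecules at ωB97M-V/def2-TZVP//B3LYP-D3(BJ)/def2-SVP in the gas phase.

We walk through the kinds of energy next. Zero-point energy is the vibrational energy that a molecule keeps even in its lowest vibrational state. With it included we have a barrier of 17.7 kcal/mol in electronic energy with zero-point energy above the separated molecules at ωB97M-V/def2-TZVP//B3LYP-D3(BJ)/def2-SVP in the gas phase. The thermal terms come next, and we get a barrier of 16.8 kcal/mol in enthalpy above the separated molecules at ωB97M-V/def2-TZVP//B3LYP-D3(BJ)/def2-SVP in the gas phase. What happens on the way to free energy? The calculation finds a barrier of 31.8 kcal/mol in free energy (harmonic, 1 atm) above the separated molecules at ωB97M-V/def2-TZVP//B3LYP-D3(BJ)/def2-SVP in the gas phase. On the geometry's own level, going from electronic energy to free energy (harmonic, 1 atm) at B3LYP-D3(BJ)/def2-SVP in the gas phase raises the barrier, counted from the separated molecules, by 15.9 kcal/mol. How are the low modes treated? The other treatment yields a barrier of 32.2 kcal/mol in free energy (low modes after Grimme, 1 atm) above the separated molecules at ωB97M-V/def2-TZVP//B3LYP-D3(BJ)/def2-SVP in the gas phase. Which standard state do we quote? Beside the harmonic value above we can set a barrier of 29.9 kcal/mol in free energy (harmonic, 1 M) above the separated molecules at ωB97M-V/def2-TZVP//B3LYP-D3(BJ)/def2-SVP in the gas phase. With both changes made we arrive at a barrier of 30.3 kcal/mol in free energy (low modes after Grimme, 1 M) above the separated molecules at ωB97M-V/def2-TZVP//B3LYP-D3(BJ)/def2-SVP in the gas phase.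

Then the level of theory, on the same geometries: with the saddle point and the minima on both sides kept as optimised at B3LYP-D3(BJ)/def2-SVP, the barrier in electronic energy above the separated molecules in the gas phase comes to 8.9 kcal/mol at B3LYP-D3(BJ)/def2-SVP, 11.7 kcal/mol at M06-2X/6-31G(d), 6.7 kcal/mol at PBE0-D3(BJ)/def2-SVP, 10.6 kcal/mol at PBE0-D3(BJ)/def2-TZVP and 15.9 kcal/mol at ωB97M-V/def2-TZVP. We can also write these as differences. Set against B3LYP-D3(BJ)/def2-SVP, M06-2X/6-31G(d)//B3LYP-D3(BJ)/def2-SVP raises the barrier, counted from the separated molecules, by 2.9 kcal/mol, both in electronic energy in the gas phase. Set against B3LYP-D3(BJ)/def2-SVP, PBE0-D3(BJ)/def2-SVP//B3LYP-D3(BJ)/def2-SVP lowers the barrier, counted from the separated molecules, by 2.2 kcal/mol, both in electronic energy in the gas phase. Set against B3LYP-D3(BJ)/def2-SVP, PBE0-D3(BJ)/def2-TZVP//B3LYP-D3(BJ)/def2-SVP raises the barrier, counted from the separated molecules, by 1.7 kcal/mol, both in electronic energy in the gas phase.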